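Notes to self on the formyl shift in `C[CH:9]([CH:4]=O)[C:7](O)=[C:2]=O`, which ends as `C/[CH:9]=[C:7](/O)[C:2](=O)[CH:4]=O`.

Start with what sits where. C9 is a saturated carbon that carries a methyl group, one hydrogen, the formyl carbon C4 and the carbon C7. C7 bears a hydroxyl group and is drawn with a double bond to C2, and C2 is the middle carbon of a ketene, with its own double bond to oxygen. In the product the formyl group hangs on C2, which is now a ketone carbon. The bookkeeping is short. C4-C2 forms. C9-C4 breaks. C9-C7 rises to a double bond, and C7-C2 drops to a single bond. The atoms C4, C9, C7 and C2 are the four corners of the ring at the transition state, with C4 bridging the two ends of the three-carbon chain.

What would one say from the drawings alone? The forecaster reasoned that the ketene carbon would pull the formyl carbon in. It reasoned that the hydroxyl group on C7 could push electron density toward C9 as the old bond stretches. The tight four-membered arrangement and the ordinary single bond to be broken should still cost energy, and the forecaster thought that the help from both ends would keep the cost under that of an unassisted shift. Because one carbon would pull while the other would release, the forecaster expected making and breaking to run in step. From the same argument it expected a transition state near the middle of the path, and it expected a single smooth stage with no intermediate.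

Now the computed path, reactant end to product end. Conventions, so I do not trip over them later: unless something else is named, an energy here is an electronic energy at B3LYP-D3(BJ)/def2-SVP in the gas phase, and a barrier is counted from the minimum at the reactant end of the path, and the bond orders are of Wiberg's kind, in the IAO basis.

The thing to look at near the start is the gap between the formyl carbon and the ketene carbon, next to the bond that still ties the formyl group to C9: at 2% of the stretch of the path in which the bonds change the electronic energy at B3LYP-D3(BJ)/def2-SVP in the gas phase is 17.0 kcal/mol above the minimum at the reactant end of the path, with C4-C2 at 2.31 Å (bond order 0.09), C9-C4 at 1.53 Å (0.94).

Next question: how high is the top? The climb comes out as a 48.9 kcal/mol barrier in electronic energy above the minimum at the reactant end of the path at B3LYP-D3(BJ)/def2-SVP in the gas phase. The second level, on the same geometries, has a 53.1 kcal/mol barrier in electronic energy above the minimum at the reactant end of the path at ωB97M-V/def2-TZVP//B3LYP-D3(BJ)/def2-SVP in the gas phase. The blind forecast of 30.0 kcal/mol for the barrier in electronic energy above the minimum at the reactant end of the path at B3LYP-D3(BJ)/def2-SVP in the gas phase came out 18.9 kcal/mol too low.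

Where on the stretch does the top lie? The transition state lies at 42% of the stretch of the path in which the bonds change. On the position, the blind forecast that the transition state would be central holds: judged by how far the bond changes have come, the transition state is central.

Past the top, look at the same two distances again, now with the formyl group on the other side of the ring: at 74% of the stretch of the path in which the bonds change the electronic energy at B3LYP-D3(BJ)/def2-SVP in the gas phase is 23.2 kcal/mol above the minimum at the reactant end of the path, with C4-C2 at 1.56 Å (bond order 0.86), C9-C4 at 2.30 Å (0.14).

What about the sequence of the two bonds? The blind forecast that the two bonds would change together along the path is left without a verdict here.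

Last item, the profile as a whole: the forecast that the path would run in one stage holds: the path has a single stage.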